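`[CH2:3]=[CH2:1].N#Cc1cccc([C:8](=[O:9])[O:2][OH:7])c1>>[CH2:3]1[CH2:1][O:7]1.N#Cc1cccc([C:8]([OH:9])=[O:2])c1` is the hydrogen member and `FC(F)(F)C(F)(F)[CH:1]=[CH2:3].N#Cc1cccc([C:8](=[O:9])[O:2][OH:7])c1>>FC(F)(F)C(F)(F)[C@H:1]1[CH2:3][O:7]1.N#Cc1cccc([C:8]([OH:9])=[O:2])c1` the pentafluoroethyl member. The two reactions shown share their class: either one, taken from left to right as drawn, is an epoxidation of an alkene by a peracid (the Prilezhaev reaction).

Both members share one peracid on the left-hand side and one carboxylic acid on the right-hand side. The peracid is a benzene ring with a cyano group and, meta to it, a peroxy acid group: C8 carries O9 and O2, O2 is joined to O7, and O7 carries H7. Its partner on the left-hand side is an alkene with the double bond C3-C1, which is ethene in the hydrogen member. The right-hand side of each member holds an epoxide, a three-membered ring of C1, C3 and O7, beside the carboxylic acid, in which C8 carries O2 and the hydroxyl oxygen O9.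

New on the right-hand side are C3-O7 and C1-O7, which close the ring, and H7-O9, which completes the hydroxyl group. O7-O2 and O7-H7 are gone. C3-C1 drops to a single bond, as does C8-O9, and O2-C8 rises to a double bond.

The one group changed stands on C1: a hydrogen atom in the hydrogen member, a pentafluoroethyl group in the pentafluoroethyl member. On the left-hand side it is bonded directly to C1, an atom of the double bond; on the right-hand side it is bonded directly to C1, a ring carbon that carries the new bond to O7.

A difference of 1.0 kcal/mol or less is too close to call; above that, the lower reaction energy is the more negative or less positive one; a reaction energy is, for both members, the difference between the separate, relaxed molecules of the two sides, left-hand side subtracted from right-hand side; the four reaction energies are electronic energies, computed for the gas phase; at neither level is a structure relaxed again: reactants and products stand as optimised at B3LYP-D3(BJ)/def2-SVP. The hydrogen member's reaction energy at B3LYP-D3(BJ)/def2-SVP amounts to -47.9 kcal/mol, the pentafluoroethyl member's to -48.0 kcal/mol; neither is named as the lower, since 0.1 kcal/mol is too close to call. The reaction energies at B3LYP-D3(BJ)/def2-TZVP are -45.8 kcal/mol (the hydrogen member) and -44.7 kcal/mol (the pentafluoroethyl member); the hydrogen member's reaction energy is the lower of the two, by 1.1 kcal/mol. The difference, the pentafluoroethyl member's reaction energy less the hydrogen member's, is what a formal exchange would cost or give: the pentafluoroethyl member's reaction forwards together with the hydrogen member's backwards. The step from B3LYP-D3(BJ)/def2-SVP to B3LYP-D3(BJ)/def2-TZVP changes the reaction energy of the hydrogen member by +2.1 kcal/mol and that of the pentafluoroethyl member by +3.3 kcal/mol; the difference was -0.1 kcal/mol and becomes +1.1 kcal/mol: a change of 1.2 kcal/mol. In this class, where 756 pairs of 492 reactions are counted, the median sizes are 2.8 kcal/mol for the shift of a reaction energy and 0.2 kcal/mol for the change of a difference; in eight pairs out of ten the change stays at 0.5 kcal/mol or less; 418 pairs can be ranked at B3LYP-D3(BJ)/def2-SVP, and at B3LYP-D3(BJ)/def2-TZVP the ranking is unchanged in 401, reversed in none and lost, as too close, in 17; this pair was itself counted for the class. If a pair is a new one of this class, take the difference at B3LYP-D3(BJ)/def2-TZVP to be its value at B3LYP-D3(BJ)/def2-SVP: within 0.5 kcal/mol of that value eight times out of ten; in 401 of the 418 ranked pairs the lower member stays the same; single reaction energies are shifted at least twice as much, 2.8 kcal/mol against 0.2 kcal/mol in the median; the 0.5 kcal/mol reflects how the differences scatter, not how accurate either level is. In this pair the difference changes by 1.2 kcal/mol, outside the rule's 0.5 kcal/mol; no ranking can be given at B3LYP-D3(BJ)/def2-SVP; at B3LYP-D3(BJ)/def2-TZVP the hydrogen member is the lower.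

How often such an estimate holds was counted on some computed cases of the class; for further cases it may hold less often.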